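How much of the new ring exists at the top of the climb, and how high is that climb? Drawn out, the step is `FC(F)[C:8]#[N+:2][S-:6].C[C:4](c1cccs1)=[O:7]>>C[C@:4]1(c2cccs2)[S:6][N:2]=[C:8](C(F)F)[O:7]1`. The step drawn here, read from left to right, is a 1,3-dipolar cycloaddition of a nitrile sulfide to a carbonyl group. Partner A is `FC(F)[C:8]#[N+:2][S-:6]`, which bears N2, S6 and C8, and partner B is `C[C:4](=[O:7])c1cccs1`, which bears C4 and O7.

Begin with the drawing. C8 carries the difluoromethyl group and a triple bond to N2, which bears the positive formal charge; S6, joined to N2, bears the negative one. C4 carries a methyl group and a thiophene ring, and has a double bond to O7. Two bonds must form, C8-O7 and S6-C4. O7-C4 drops to a single bond, and C8-N2 stands as a double bond in the product. The product holds a five-membered ring.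

What has to be known next is how close the reacting atoms have come at the saddle point. The optimised structure has lengths of 1.85 Å for C8-O7 and 2.84 Å for S6-C4 at the transition state. For comparison, the finished ring has C8-O7 measuring 1.36 Å at the product end of the path and S6-C4 measuring 1.91 Å.

Distances alone leave open how much bonding is present, and here the charges are IAO charges and the bond orders are of Wiberg's kind, in the IAO basis, at B3LYP-D3(BJ)/def2-SVP. The calculation finds a bond order of 0.38 for C8-O7 at the transition state and a bond order of 0.23 for S6-C4. C8-O7 has covered 36% of the way to its product bond order, and S6-C4 has covered 26% of the way to its product bond order. What of the two bonds that must weaken? The same structure has a bond order of 2.17 for C8-N2 and a bond order of 1.45 for O7-C4. Where does this place the saddle point on the path? The transition state is early, and the two forming bonds have made 31% of their change in bond order on average at the transition state. Is there any hidden intermediate to allow for? The path has a single stage.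

Which partner gives electrons? Among the frontier orbitals, the gap from the HOMO of partner B to the LUMO of partner A at B3LYP-D3(BJ)/def2-SVP, 5.4 eV, is larger than the gap from the HOMO of partner A to the LUMO of partner B at B3LYP-D3(BJ)/def2-SVP, 4.8 eV. The charges at the saddle point are a net charge of -0.02 e on partner A at the transition state and a net charge of 0.02 e on partner B at the transition state.

Now the energies, and unless something else is named, an energy here is an electronic energy at ωB97X-D/def2-SVP on geometries from B3LYP-D3(BJ)/def2-SVP in the gas phase and a barrier is counted from the complex of the two partners. What is the price of bending each partner into shape? The electronic distortion energy of partner A at B3LYP-D3(BJ)/def2-SVP in the gas phase, 18.4 kcal/mol, is larger than that of partner B, 4.8 kcal/mol. Against that stands an electronic interaction energy of -22.2 kcal/mol between the two distorted partners at the transition state at B3LYP-D3(BJ)/def2-SVP in the gas phase. How high is the climb itself? The calculation gives a barrier of 15.9 kcal/mol above the complex of the two partners, in electronic energy at ωB97X-D/def2-SVP//B3LYP-D3(BJ)/def2-SVP in the gas phase. And where does the step end? It closes with a -25.4 kcal/mol reaction energy between the minima at the two ends of the path, in electronic energy at ωB97X-D/def2-SVP//B3LYP-D3(BJ)/def2-SVP in the gas phase.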